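Read the reaction as drawn, and look at which groups sit on or next to the reacting atoms: `CO[c:8]1[cH:3][cH:9]c(=O)o[cH:4]1.CS[C:7]#[C:6]C>>CO[C:8]1=[CH:3][C@H:9]2C(=O)O[C@@H:4]1[C:7](SC)=[C:6]2C`. As drawn, from left to right, this step is a Diels-Alder reaction of a 2-pyrone with an alkyne.

What do you find on the ring? The left-hand ring molecule is a six-membered lactone bearing a methoxy group. C9 stands next to the carbonyl carbon, C4 stands next to the ring oxygen, and each of the two carries a hydrogen. The methoxy group sits on C8, the neighbour of C4. And the partner? It is an unsymmetrical alkyne: C7 carries a methylthio group and C6 carries a methyl group.

Now look at the right-hand side, where you see one bridged bicyclic lactone. What is new there? C9-C6 forms, joining the carbon beside the carbonyl to the methyl-bearing alkyne carbon. C4-C7 forms, joining the carbon beside the ring oxygen to the carbon with the methylthio group. What is gone? Every pair of atoms bonded on the left is still bonded on the right, and the changes lie in the bond orders as drawn. C9-C3 drops to a single bond, C8-C4 drops to a single bond, and C3-C8 rises to a double bond. C6-C7, a triple bond on the left, is a double bond on the right. You can also see that C9 and C4 are drawn as stereocentres in the product.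

Energies, geometries and harmonic frequencies alike come from B3LYP-D3(BJ)/def2-SVP, gas phase; for both reaction energies the reactant side's energy is taken off the product side's: a difference between the separate, relaxed molecules of the two sides; the class is one in which two molecules become one; each species counts as an ideal gas at 1 atm, 298.15 K. A correction of +19.2 kcal/mol leads from this step's reaction energy of -43.1 kcal/mol in electronic energy to -23.9 kcal/mol in free energy. +16.3 kcal/mol is the entropy term by itself: two freely moving molecules have become one, which trades translation and rotation for vibration; zero-point energy and thermal enthalpy make up the other +2.9 kcal/mol of the correction. Over 22,021 computed steps of every class in which two molecules become one (up to 28 non-hydrogen atoms), the correction has a median of +18.1 kcal/mol, and four in five lie between +16.1 kcal/mol and +19.7 kcal/mol; so a step of no known class is estimated by its electronic reaction energy plus 18.1 kcal/mol, with 2.0 kcal/mol as the margin. That count is mostly of cycloadditions, though, and a whole class of any kind can lie outside its margin, often at about 15 kcal/mol. In this one class 389 steps are counted: median correction +18.1 kcal/mol, four fifths of them between +16.6 kcal/mol and +18.9 kcal/mol; the step told here stands over that range. For a further step of the class: add 18.1 kcal/mol to its electronic reaction energy to obtain the one in free energy; margin 1.5 kcal/mol, as far as that range reaches from the median; such a margin covers the correction alone and says nothing of how accurate either reaction energy is. This step by the coarser rule: -25.0 kcal/mol, against -23.9 kcal/mol from the calculation, a gap of 1.1 kcal/mol, inside that rule's margin of 2.0 kcal/mol. The class's rule, worked likewise: -43.1 kcal/mol plus 18.1 kcal/mol gives -25.0 kcal/mol, 1.1 kcal/mol from the computed -23.9 kcal/mol, inside the class's margin of 1.5 kcal/mol; here the two rules come equally near; since the class's margin is the longer side of the class's range, a step beyond the end nearer the median can still lie inside that margin.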